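`CC(C)/[C:9]([CH3:2])=[CH:5]/[CH:7]=[O:8]`

Begin with what is drawn. C9 carries an isopropyl group and the methyl carbon C2, and C9 is double-bonded to C5. C5 is joined to C7, the aldehyde carbon, and C7 bears O8. H2 is one of the hydrogens on C2. The reaction as drawn is `CC(C)/[C:9]([CH3:2])=[CH:5]/[CH:7]=[O:8]>>CC(C)[C:9](=[CH2:2])/[CH:5]=[CH:7]\[OH:8]`.

The step drawn here, read from left to right, is a [1,5] sigmatropic shift of hydrogen from a methyl group, cis to the carbonyl group, to the oxygen of an enone or enal, giving a dienol.

H2-O8 forms and H2-C2 breaks. In the drawn structures C2-C9 rises to a double bond, C9-C5 drops to a single bond, C5-C7 rises to a double bond and C7-O8 drops to a single bond.

From these structures the forecaster pictured H2 crossing from C2 to O8 in one concerted stage through a single transition state. The forecaster reasoned that breaking a carbon-hydrogen bond on a methyl group within a constrained cyclic array would set the height of the barrier, though the lone pairs on O8 should soften it. The forecaster expected the step to go uphill because a conjugated aldehyde should be more stable than the dienol. Such a step should have a late transition state with H2 already closer to O8. The forecaster concluded that the cleavage of H2-C2 would lead the formation of H2-O8.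

Now put all of this to the test, one atom at a time. Energies are given in electronic energy at B3LYP-D3(BJ)/def2-SVP in the gas phase and a barrier is counted from the minimum at the reactant end of the path, unless something else is named. Bond orders are Wiberg bond orders in the IAO basis.

How far from O8 does H2 stand at the first point worth checking, and what is H2-C2 worth there? Once 6% of the stretch of the path in which the bonds change lies behind, the electronic energy at B3LYP-D3(BJ)/def2-SVP in the gas phase has come to 9.8 kcal/mol above the minimum at the reactant end of the path; H2-O8 measures 1.81 Å (bond order 0.05), H2-C2 measures 1.10 Å (0.87).

Where does the transition state for the passage of H2 lie? 44% of the stretch of the path in which the bonds change lies before the transition state. The blind forecast that the transition state would be late does not hold: at the transition state the two forming and breaking bonds stand, on average, at 54% of their change in bond order; under 40% counts as early and over 60% as late, so it is central; the per cent of the stretch measures something else, the place on the way.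

How high is that transition state? The climb comes out as a 29.8 kcal/mol barrier at ωB97M-V/def2-TZVP//B3LYP-D3(BJ)/def2-SVP in the gas phase, in electronic energy, above the minimum at the reactant end of the path. The path's own figure is a 27.3 kcal/mol barrier at B3LYP-D3(BJ)/def2-SVP in the gas phase, in electronic energy, above the minimum at the reactant end of the path. The blind forecast of 33.0 kcal/mol for the barrier in electronic energy above the minimum at the reactant end of the path at B3LYP-D3(BJ)/def2-SVP in the gas phase lies 5.7 kcal/mol over the calculated value.

Do H2-C2 and H2-O8 really move in step, or does one run ahead of the other? H2-C2 and H2-O8 are about equally far along at the transition state. H2-C2 has made half of its change by 41% of the stretch of the path in which the bonds change, and H2-O8 has made half of its change by 43% of that stretch. The blind forecast that H2-C2 would change before H2-O8 along the path stays open: the calculation does not settle it. As for the shape of the path, the forecast that the path would run in one stage holds: along the path the bonds change in one stage.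

And on the far side of the transition state, what remains of H2-C2, and how firm is H2-O8? Once 74% of the stretch of the path in which the bonds change lies behind, the electronic energy at B3LYP-D3(BJ)/def2-SVP in the gas phase has come to 18.4 kcal/mol above the minimum at the reactant end of the path; H2-O8 measures 0.99 Å (bond order 0.73), H2-C2 measures 1.75 Å (0.11).

At 74% of that stretch the path is not yet at its end: the energy there lies 7.9 kcal/mol above the minimum at the product end of the path. The calculation gives a 10.5 kcal/mol reaction energy at B3LYP-D3(BJ)/def2-SVP in the gas phase, in electronic energy, between the minima at the two ends of the path.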